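The forecaster saw the structures, the bonds that change, the level, the medium and what was asked; it saw no number of the calculation. The reaction as drawn is `n1c2c(Cc3occc3)n[c:5]([Cl:1])nc2n(c1)Cc1ccc(cc1)OC.[O-:7][c:4]1ccc(cc1)F>>O(C)c1ccc(Cn2cnc3c(Cc4occc4)n[c:5]([O:7][c:4]4ccc(F)cc4)nc32)cc1.[Cl-:1]`.

The change drawn is an attack by an anionic nucleophile on an aromatic carbon that bears a halogen.

The substrate carries Cl1 on C5, and C5 stands between two ring nitrogens. A benzyl group with a methoxy substituent sits on a nitrogen of the five-membered ring, and a furylmethyl group sits on the six-membered ring. The 4-fluorophenoxide bears its formal negative charge on O7. The C5-O7 bond forms and the C5-Cl1 bond breaks.

The forecaster reasoned that both ring nitrogens beside C5 could take up negative charge. It expected the fused imidazole ring to donate electron density. The furylmethyl group was thought to be a mild donor. The forecaster assumed that no nitro-like group was present to support a deep addition intermediate. From these points the forecaster judged the ring to be only moderately electrophilic. The phenoxide was thought to be a fairly weak nucleophile because its charge should be delocalised and its fluorine should withdraw slightly. Chloride was expected to be a good leaving group. The forecaster concluded with one figure for the barrier from these considerations. The forecaster mistakenly reasoned that the basicities of the phenoxide and chloride were not far apart, though the phenoxide is a considerably stronger base, even in the gas phase. It concluded that the transition state should be central. The forming C5-O7 bond should be well developed there, and the breaking C5-Cl1 bond should be clearly stretched.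

Both geometries and energies were produced by the neural network potential OrbMol v2. Energies are gas-phase free energy (Grimme's treatment of low modes, 1 atm and 298 K), counted from the partners' complex, if nothing else is said.

For the attack of O7 on C5, the computation finds a 15.7 kcal/mol barrier. The blind forecast of 16.0 kcal/mol for the barrier lies 0.3 kcal/mol over the calculated value. The step as a whole has a reaction energy that comes to -22.7 kcal/mol from one end of the path to the other, the products staying together as one complex. The path began from a single starting conformer.

Next come the bonds at C5 and O7. Charges and Wiberg bond orders are from GFN2-xTB. The saddle point has a bond order of 0.54 for C5-O7 at the saddle point, a bond order of 0.89 for C5-Cl1 and a bond order of 1.20 for C4-O7. The substrate has taken up charge at the transition state, and the 4-fluorophenoxide has given up charge at the saddle point.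

The leaving chlorine shows C5-Cl1 measuring 1.75 Å at the reactant end and a C5-Cl1 distance of 1.80 Å in the transition state. The forecast of 2.12 Å for C5-Cl1 is 0.32 Å longer than the calculated value. For the attacking oxygen, the computation returns a C5-O7 separation of 1.35 Å at the product end of the path and a C5-O7 distance of 1.75 Å at the saddle. The guess of 1.87 Å for C5-O7 is 0.12 Å longer than the calculated value. The potential approximates ωB97M-V in def2-TZVPD. A fit to DFT on related steps lowered the energy of the saddle point by three tenths of a kcal/mol.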